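`CCC[NH2+:5][BH3-:8].C1CC1[CH:3]=[O:1]>>CCC[NH:5][BH2:8].C1CC1[CH2:3][OH:1]`

`C1CC1[NH2+:5][BH3-:8].C1CC1[CH:3]=[O:1]>>C1CC1[NH:5][BH2:8].C1CC1[CH2:3][OH:1]`

Taken from left to right as drawn, each of the two reactions is a transfer of two hydrogens from an amine borane to a carbonyl group.

The single change between the two: N5 carries a propyl group in the propyl member and a cyclopropyl group in the cyclopropyl member. Left-hand side of each: an amine borane, with N5 drawn with a positive formal charge and bonded to B8, to H5 and to one further hydrogen, and B8 drawn with a negative formal charge and holding H8 and two further hydrogens; beside it an aldehyde, with C3 double-bonded to O1 and bearing a three-membered ring. Right-hand side of each: a neutral molecule with N5 bonded to B8, where N5 has one hydrogen and B8 has two, and an alcohol, where C3 holds the former H8 and O1 holds the former H5. Bonds, for both members at once: H5-O1 is a new bond, H8-C3 is a new bond, H5-N5 is lost, B8-H8 is lost, and C3-O1 drops to a single bond. The varied group sits directly on N5 on both sides, and N5 is an atom whose bonds change. B8 is one atom further along from the group. C3 and O1 belong to the other molecule on each side.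

The reaction energies compared are electronic ones, for the gas phase; the structures of reactants and products were optimised once, at B3LYP-D3(BJ)/def2-SVP, and both levels use them; both reaction energies are defined alike: the difference between the separate, relaxed molecules of the two sides, with the left-hand side subtracted; which member has the lower, that is the more negative, reaction energy is said only for differences above 1.0 kcal/mol.

The propyl member's reaction energy at M06-2X/def2-TZVP amounts to -20.9 kcal/mol, the cyclopropyl member's to -21.9 kcal/mol: too close to call, the difference being 1.0 kcal/mol.

The propyl member has a reaction energy of -18.9 kcal/mol at ωB97M-V/def2-TZVP, the cyclopropyl member one of -20.0 kcal/mol; the difference comes to 1.1 kcal/mol, and the lower value belongs to the cyclopropyl member.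

The difference, the cyclopropyl member's reaction energy less the propyl member's, is itself a reaction energy: that of a formal exchange, the cyclopropyl member's reaction run forwards and the propyl member's run backwards.

The shifts from M06-2X/def2-TZVP to ωB97M-V/def2-TZVP are +2.0 kcal/mol (the propyl member) and +1.9 kcal/mol (the cyclopropyl member); with its sign, the difference is -1.0 kcal/mol before and -1.1 kcal/mol after the change, 0.1 kcal/mol apart.

Within the class (271 counted pairs from 249 reactions), signs aside, the median is 2.3 kcal/mol for a reaction energy's shift and 0.1 kcal/mol for a difference's change, and 0.3 kcal/mol bounds the change in eight pairs out of ten; for the 196 pairs that can be ranked at M06-2X/def2-TZVP, the ranking at ωB97M-V/def2-TZVP is the same in 191, reversed in none and too close to call in 5; this pair is one of the pairs counted for the class.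

If a pair is a new one of this class, the difference at M06-2X/def2-TZVP serves as the estimate at ωB97M-V/def2-TZVP, to within 0.3 kcal/mol eight times out of ten; in 191 of the 196 ranked pairs the lower member stays the same; for a single reaction energy the median shift is 2.3 kcal/mol: at least twice a difference's 0.1 kcal/mol; the 0.3 kcal/mol reflects how the differences scatter, not how accurate either level is.

Carried over unchanged, this pair's difference would be off by 0.1 kcal/mol, within the 0.3 kcal/mol allowed; at M06-2X/def2-TZVP no lower member can be named, while at ωB97M-V/def2-TZVP the cyclopropyl member lies lower.

How often such an estimate holds was counted on some computed cases of the class; for further cases it may hold less often.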